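`C[Si](C)(C)O[C:7]1=[CH:1][CH2:4][CH:2]=[C:5](C)[CH2:9]1`

H4-H9 has to be made, and H4-C4 and C9-H9 have to be broken, to run `C[Si](C)(C)O[C:7]1=[CH:1][CH2:4][CH:2]=[C:5](C)[CH2:9]1>>C[Si](C)(C)O[c:7]1[cH:1][cH:4][cH:2][c:5](C)[cH:9]1.[H][H]`. The starting ring has six carbons. Walking round it from C7 gives C1, C4, C2, C5, C9 and back to C7. C7-C1 and C2-C5 are drawn as double bonds. C4 and C9 are the two methylene carbons of the ring, each with two hydrogens, and on either path round the ring two carbons lie between them. C7 carries the oxygen of the trimethylsilyl ether, and C5 carries a methyl group.

One hydrogen leaves each methylene carbon, H4 from C4 and H9 from C9, and the pair leaves as one molecule of hydrogen. No other reagent stands on either side of the arrow: one ring goes in, and a benzene ring and hydrogen come out. C4 and C9 each go from four neighbours to three, and each keeps one hydrogen.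

What happens to the ring bonds? C4-C2, C4-C1, C5-C9 and C9-C7 are single as drawn in the reactant, and each gains double-bond character. C2-C5 and C7-C1 are double as drawn, and each goes down in bond order. All six become bonds of one benzene ring. The silicon-oxygen bond and the methyl group stay as they are: the oxygen remains on C7 and the methyl on C5, with C9 as the ring carbon between them in the product.

What does it cost to take these two hydrogens off the ring? No structure was relaxed in a solvent: each number there rests on single points at the gas-phase geometries and is set against the gas phase; energies are electronic, at B3LYP-D3(BJ)/def2-SVP, the barrier counted from the minimum at the reactant end of the path; 0.5 kcal/mol or less counts as about the same. The calculation gives this step a barrier of 48.7 kcal/mol in the gas phase. In the conductor-like model acetonitrile lowers the barrier by 0.6 kcal/mol and toluene lowers it by 0.3 kcal/mol: the second counts as about the same as in the gas phase. In SMD acetonitrile lowers the barrier by 0.3 kcal/mol and toluene leaves it unchanged to the tenth of a kcal/mol: both count as about the same as in the gas phase. For each solvent the two continuum models, the conductor-like one and SMD, give barriers within 0.5 kcal/mol of each other. By charge is meant the IAO charge. The named atoms are the ring carbons C1, C2, C4, C5, C7 and C9 and the hydrogens H9 and H4, and at them H4-H9 forms, H4-C4 and C9-H9 break, and C4-C2, C4-C1, C5-C9, C9-C7, C2-C5 and C7-C1 change bond order. Signs aside, the named atoms bear 0.38 e less charge at the transition state than at the reactant end of the path. Of every 100 steps computed alike whose named atoms bear over 0.10 e less charge, signs aside, at the transition state, acetonitrile in the conductor-like model lowers the barrier in 31, leaves it about the same in 35 and raises it in 34: this step is one of the 31 with the lower barrier; in SMD acetonitrile leaves this step's barrier about the same.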